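What does the transition state of this step look like, and how high does it stand?

The step as drawn, labels on the reacting atoms: `c1([C@H]2/C(=C(/O)OC(C)C)C(C)=Nc3n2[nH:5][c:8](=[O:3])c3)cc(ccc1)[N+]([O-])=O.[OH2:4]>>O=[N+](c1cccc([C@@H]2n3[n:5][c:8]([OH:3])cc3N=C(/C2=C(/OC(C)C)O)C)c1)[O-].[OH2:4]`

The step is a proton shift from a nitrogen to the oxygen of the carbonyl group beside it, with water carrying the proton.

Reading the labels on the substrate: H5 sits on N5, and C8 carries O3 as the carbonyl oxygen. N5 is bonded to C8 on one side and to the second ring nitrogen on the other. That ring has five members and is fused to a six-membered ring. The six-membered ring holds a carbon bearing a phenyl ring with a nitro group, and it has an exocyclic double bond to a carbon with a hydroxyl and an isopropoxy group.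

Now the changes. O3-H4 forms and H5-O4 forms, while N5-H5 breaks and H4-O4 breaks. C8-O3 falls to a single bond. The water gives up one hydrogen and takes on another, and its oxygen is O4 on both sides of the equation.

The drawing shows only the two sides, so these questions stay open. At the saddle point, is H4 closer to O3 or to O4? Is H5 closer to N5 or to O4? What is left of the carbonyl double bond?

For reference, the reactant has an N5-H5 length of 1.02 Å at the path's reactant end and H4-O4 at 0.98 Å at the reactant end. The product side has O3-H4 of length 0.98 Å at the path's product end and H5-O4 at 0.98 Å at the end of the path. The saddle point shows 1.19 Å for O3-H4 and 1.34 Å for H5-O4 and 1.17 Å for N5-H5 and 1.27 Å for H4-O4. Comparing the two new bonds, H5-O4 in the transition structure, 1.34 Å, is longer than O3-H4, 1.19 Å.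

GFN2-xTB yielded the Wiberg bond orders. Around H4, the transition state has an O3-H4 bond order of 0.45 in the transition structure beside an H4-O4 bond order of 0.40. Around H5, the same structure has an N5-H5 bond order of 0.56 beside an H5-O4 bond order of 0.33. For the carbonyl link, the optimised geometry shows a C8-O3 bond order of 1.30.

Now the height. Numbers mean gas-phase electronic energy, counted from the partners' complex. The neural network potential OrbMol v2 produced structures and energies. The potential was built to copy ωB97M-V/def2-TZVPD. Every electronic energy includes a correction from a small network trained on like steps at the potential's target DFT level. This step has a 15.9 kcal/mol barrier. The barrier counts from one conformer and arrangement of the partners, and a lower one may exist.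

And where does the step end? The computation yields a -3.5 kcal/mol reaction energy between the path's two minima, the products lying together as one complex. Electronic energies hold no zero-point energy, and a hydrogen moves in this step.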